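In `C[C:1](C)=[NH:3]` the carbon C1 bears two methyl groups and is doubly bonded to N3, which carries one hydrogen. In `N[C:2](=[O:4])O` the carbon C2 bears an amino group and a hydroxyl group and is doubly bonded to O4. The product `CC1(C)NOC1(N)O` joins the two molecules through these four atoms, as the labelled reaction `N[C:2](O)=[O:4].C[C:1](C)=[NH:3]>>C[C:1]1(C)[NH:3][O:4][C:2]1(N)O` shows. The bond C1-C2 forms between the two carbon atoms, and the bond N3-O4 forms between the two heteroatoms. C1-N3 drops to a single bond, and C2-O4 drops to a single bond as well. The methyl groups stay on C1, and the amino and hydroxyl groups stay on C2, so each of the two carbon atoms ends with four single bonds. At the saddle point the reacting atoms C1, C2, O4 and N3 form a ring of four atoms.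

The saddle point and the minima on both sides were optimised at B3LYP-D3(BJ)/def2-SVP; every other level enters as a single point on those geometries. How high is the barrier of this step, and by how much does the number differ when another level evaluates the same structures? What does the dispersion term contribute? As for the convention, energies are given in electronic energy at B3LYP-D3(BJ)/def2-SVP in the gas phase, unless something else is named, and a barrier is counted from the separated molecules.

The shifts come before the barriers themselves. Within the level of the geometry, at B3LYP-D3(BJ)/def2-SVP, in electronic energy, the D3(BJ) dispersion term lowers the barrier, counted from the separated molecules, by 6.1 kcal/mol. For the next level in the series, going from B3LYP-D3(BJ)/def2-SVP to M06-2X/def2-TZVP//B3LYP-D3(BJ)/def2-SVP, in electronic energy in the gas phase, raises the barrier, counted from the separated molecules, by 8.4 kcal/mol. For the remaining level, going from B3LYP-D3(BJ)/def2-SVP to ωB97M-V/def2-TZVP//B3LYP-D3(BJ)/def2-SVP, in electronic energy in the gas phase, raises the barrier, counted from the separated molecules, by 5.5 kcal/mol.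

The barriers themselves are then set side by side for this one saddle point: on the geometries optimised at B3LYP-D3(BJ)/def2-SVP, the saddle point's and those of the minima on both sides, the barrier in electronic energy above the separated molecules in the gas phase comes to 90.8 kcal/mol at B3LYP-D3(BJ)/def2-SVP, 96.9 kcal/mol at B3LYP/def2-SVP, 99.2 kcal/mol at M06-2X/def2-TZVP and 96.3 kcal/mol at ωB97M-V/def2-TZVP.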